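`C/C(OC(C)C)=[C:2]1\[CH2:1][C:5](=O)[O:9]1>>CC(OC(C)C)=[C:2]=[CH2:1].O=[C:5]=[O:9]`

`C/C(c1ccccn1)=[C:2]1\[CH2:1][C:5](=O)[O:9]1>>CC(c1ccccn1)=[C:2]=[CH2:1].O=[C:5]=[O:9]`

One class holds both reactions shown: taken from left to right as drawn, either one is a loss of carbon dioxide from a 4-alkylidene beta-lactone to an allene.

Same core in the isopropoxy member and the 2-pyridyl member: on the left, one molecule with a four-membered ring. The ring runs C1, C5, O9, C2 and back to C1: C1 is a methylene, C5 a carbonyl carbon, O9 the ring oxygen, and C2 carries an exocyclic double bond to a carbon that also bears a methyl group. On the right stand two molecules in each member: carbon dioxide, made of C5, O9 and the carbonyl oxygen, and an allene, with C2 as its central carbon and C1 as its methylene end. Two bonds are gone: C1-C5 breaks and O9-C2 breaks. No bond joins a new pair of atoms. C1-C2 rises to a double bond, and C5-O9 rises to a double bond. The one change between the members is the second substituent on the exocyclic carbon: the isopropoxy member has an isopropoxy group there, bound through its oxygen, and the 2-pyridyl member a 2-pyridyl group, bound through the ring carbon beside the ring nitrogen. On both sides of each reaction that group sits on the carbon next to C2, and further off from C1, C5 and O9.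

Right-hand side less left-hand side, taken between the separate, relaxed molecules of the two sides: that is either member's reaction energy; a difference of 1.0 kcal/mol or less is too close to call; above that, the lower reaction energy is the more negative or less positive one; only the level changes; the reaction energies stay electronic and in the gas phase; structures are not part of the comparison: reactants and products are those optimised at B3LYP-D3(BJ)/def2-SVP for both levels.

The isopropoxy member's reaction energy at B3LYP-D3(BJ)/def2-SVP amounts to -0.1 kcal/mol, the 2-pyridyl member's to 1.3 kcal/mol; the isopropoxy member's reaction energy is the lower of the two, by 1.4 kcal/mol.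

At ωB97M-V/def2-TZVP the isopropoxy member shows a reaction energy of -0.3 kcal/mol, the 2-pyridyl member one of 0.8 kcal/mol: the isopropoxy member is lower in reaction energy by 1.1 kcal/mol.

The difference, the 2-pyridyl member's reaction energy less the isopropoxy member's, is itself a reaction energy: that of a formal exchange, the 2-pyridyl member's reaction run forwards and the isopropoxy member's run backwards.

From B3LYP-D3(BJ)/def2-SVP to ωB97M-V/def2-TZVP, -0.2 kcal/mol is the shift of the isopropoxy member's reaction energy and -0.5 kcal/mol that of the 2-pyridyl member's; that takes the difference from +1.4 kcal/mol to +1.1 kcal/mol: a change of 0.3 kcal/mol.

For 59 counted pairs from 50 reactions of the class, by size, reaction energies shift by 0.3 kcal/mol in the median and differences change by 0.4 kcal/mol; eight in ten differences change by no more than 1.0 kcal/mol; 34 pairs can be ranked at B3LYP-D3(BJ)/def2-SVP, and at ωB97M-V/def2-TZVP the ranking is unchanged in 30, reversed in none and lost, as too close, in 4; this pair is one of the pairs counted for the class.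

For one more pair from the class, take the difference as it stands at B3LYP-D3(BJ)/def2-SVP and use that value at ωB97M-V/def2-TZVP: eight pairs out of ten stay within 1.0 kcal/mol; in 30 of the 34 ranked pairs the lower member stays the same; in this class one reaction energy alone shifts no more than a difference changes: 0.3 kcal/mol against 0.4 kcal/mol in the median; what is measured is the change of level, not the error of either level.

Held against that rule, this pair's difference changes by 0.3 kcal/mol, within the rule's 1.0 kcal/mol; the isopropoxy member stays the lower member, at B3LYP-D3(BJ)/def2-SVP and at ωB97M-V/def2-TZVP.

How often such an estimate holds was counted on some computed cases of the class; for further cases it may hold less often.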